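What actually sits on the reacting atoms? The step as drawn is `Clc1ccc([N:6]=[N+:2]=[N-:1])cc1.C[C:3]#[C:7]C(F)(F)F>>C[c:3]1[n:6](-c2ccc(Cl)cc2)[n:2][n:1][c:7]1C(F)(F)F`. N6 carries the para-chlorophenyl ring, N1 is the terminal nitrogen of the azide chain, and N2 stands between them. On the other partner, C3 bears a methyl group and C7 bears the trifluoromethyl group. Two bonds form, N6-C3 and N1-C7. The product holds a ring of five atoms, three nitrogens and two carbons.

The step drawn here, read from left to right, is a 1,3-dipolar cycloaddition of an azide to an alkyne.

What would a forecaster make of these groups from the drawing alone? The forecaster reasoned that the trifluoromethyl group would lower the empty orbital of the alkyne and polarize the triple bond, so that C7 would be the electrophilic end; that choice of end is probably mistaken, as the group normally makes the far carbon, C3, the electrophilic one. The forecaster mistook N1 for the nucleophilic end of the azide, which is the substituted nitrogen N6, and on these premises reasoned that N1 on C7 would be the electronically favoured pairing, and the barrier should sit below that of an unactivated internal alkyne. The forecaster thought that the internal alkyne and the required bending of the azide would still push the barrier up. For the overall energy, the forecaster reasoned that trading a triple bond and the cumulated azide for a triazole with two new sigma bonds would be strongly exothermic, and it expected the substituents to change this only slightly.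

Before any energy can be weighed, its terms have to be fixed: the level is ωB97M-V/def2-TZVP//B3LYP-D3(BJ)/def2-SVP in the gas phase, the energies are given in electronic energy and a barrier is counted from the separated molecules, unless something else is named. How high, then, is the saddle point? The calculation gives an 18.6 kcal/mol barrier at ωB97M-V/def2-TZVP//B3LYP-D3(BJ)/def2-SVP in the gas phase, in electronic energy, above the separated molecules. The blind forecast of 23.0 kcal/mol for the barrier in electronic energy above the separated molecules at ωB97M-V/def2-TZVP//B3LYP-D3(BJ)/def2-SVP in the gas phase was 4.4 kcal/mol too high.

Does that figure depend on how the energy is evaluated? Keeping the structures and changing the method answers this: the barrier in electronic energy above the separated molecules in the gas phase, always with the saddle point and the minima on both sides as optimised at B3LYP-D3(BJ)/def2-SVP, comes to 13.4 kcal/mol at B3LYP-D3(BJ)/def2-SVP, 18.3 kcal/mol at M06-2X/6-311+G(d,p), 16.7 kcal/mol at M06-2X/6-31G(d), 18.4 kcal/mol at ωB97X-D/6-311+G(d,p) and 18.6 kcal/mol at ωB97M-V/def2-TZVP. How far does each level move from the one that made the geometries? Take the first case: from B3LYP-D3(BJ)/def2-SVP to M06-2X/6-31G(d)//B3LYP-D3(BJ)/def2-SVP the barrier, counted from the separated molecules, rises by 3.3 kcal/mol; both barriers are in electronic energy in the gas phase. Next, from B3LYP-D3(BJ)/def2-SVP to M06-2X/6-311+G(d,p)//B3LYP-D3(BJ)/def2-SVP the barrier, counted from the separated molecules, rises by 4.9 kcal/mol; both barriers are in electronic energy in the gas phase. Finally, from B3LYP-D3(BJ)/def2-SVP to ωB97X-D/6-311+G(d,p)//B3LYP-D3(BJ)/def2-SVP the barrier, counted from the separated molecules, rises by 5.0 kcal/mol; both barriers are in electronic energy in the gas phase.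

Where does the step lead? The path ends on a reaction energy of -67.1 kcal/mol at ωB97M-V/def2-TZVP//B3LYP-D3(BJ)/def2-SVP in the gas phase, in electronic energy, between the minima at the two ends of the path. The geometry's own level has a reaction energy of -62.8 kcal/mol at B3LYP-D3(BJ)/def2-SVP in the gas phase, in electronic energy, between the minima at the two ends of the path. The step also has a reaction energy of -73.1 kcal/mol at ωB97M-V/def2-TZVP//B3LYP-D3(BJ)/def2-SVP in the gas phase, in electronic energy, between the separate, relaxed molecules of the two sides. The blind forecast of -56.0 kcal/mol for the reaction energy in electronic energy between the separate, relaxed molecules of the two sides at ωB97M-V/def2-TZVP//B3LYP-D3(BJ)/def2-SVP in the gas phase was 17.1 kcal/mol too high.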